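The question is this: when the four-membered ring of `c1ccc([C:8]2=[N:1][C@H:7](C3CC3)[CH2:3]2)cc1` opens, which bonds change, and how do the path to the Z-imine and the path to the E-imine compare?

Four bonds change. C3-C7 breaks, C3-C8 rises to a double bond, N1-C7 rises to a double bond, and C8-N1 drops to a single bond. The reactant holds one nitrogen atom in its four-membered ring. Going round that ring, the atoms are C3, C7, N1 and C8. The phenyl group stands on C8, the cyclopropyl group stands on C7, and C3 is the methylene carbon. Once the ring is open, the chain runs C3, C8, N1, C7, with C3 as a methylene end and the cyclopropyl group at the far end on C7.

The list of changing bonds is the same on both paths, and each path goes by the name of the imine that it reaches. The Z-imine path is `c1ccc([C:8]2=[N:1][C@H:7](C3CC3)[CH2:3]2)cc1>>c1ccc([C:8](/[N:1]=[CH:7]\C2CC2)=[CH2:3])cc1`, and the E-imine path is `c1ccc([C:8]2=[N:1][C@@H:7](C3CC3)[CH2:3]2)cc1>>c1ccc([C:8](/[N:1]=[CH:7]/C2CC2)=[CH2:3])cc1`. The two drawn reactants, `c1ccc([C:8]2=[N:1][C@H:7](C3CC3)[CH2:3]2)cc1` and `c1ccc([C:8]2=[N:1][C@@H:7](C3CC3)[CH2:3]2)cc1`, carry opposite configurations at C7, but they are simply mirror images, and either enantiomer can take either path. The two products, `[CH2:3]=[C:8](/[N:1]=[CH:7]\C1CC1)c1ccccc1` and `[CH2:3]=[C:8](/[N:1]=[CH:7]/C1CC1)c1ccccc1`, differ in the arrangement about N1-C7.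

Four things are open. How long is the breaking bond at each transition state, and how far has it come? How high is each barrier? Which path has the lower barrier, and by how much? What differs between the two transition states?

Take the breaking bond on each path in turn. For its progress, bond orders are Wiberg bond orders in the IAO basis, at B3LYP-D3(BJ)/def2-SVP. On the Z-imine path, the optimised structure has C3-C7 measuring 2.15 Å at the Z-imine transition state, and C3-C7 has made 47% of its change in bond order. The E-imine path has C3-C7 measuring 2.10 Å at the E-imine transition state, and C3-C7 has made 45% of its change in bond order.

Now the heights of these two saddle points. Barriers are counted from the reactant at its lowest located minimum; unless something else is named they are given in electronic energy, in the gas phase, at ωB97M-V/def2-TZVP//B3LYP-D3(BJ)/def2-SVP. With both paths on that footing, the calculation finds that going from the Z-imine path to the E-imine path lowers the barrier in electronic energy above the reactant at its lowest located minimum at ωB97M-V/def2-TZVP//B3LYP-D3(BJ)/def2-SVP in the gas phase by 7.3 kcal/mol, from 40.3 kcal/mol to 33.0 kcal/mol. The E-imine path is favoured over the Z-imine path, of the paths computed.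

What, then, differs between the two transition states? One question is where each stands along its path, and here the transition state is central in both paths. Another is the length of the breaking bond, set side by side for the two paths: C3-C7 at the Z-imine transition state, 2.15 Å, is longer than that bond at the E-imine transition state, 2.10 Å. And how do the two compare in bond order? The share of its change in bond order that C3-C7 has made at the Z-imine transition state, 47%, and that at the E-imine transition state, 45%, are about the same.

How do the two products stand relative to their reactants? In the computed energies, the reaction energy in electronic energy between the separate, relaxed molecules of the two sides at ωB97M-V/def2-TZVP//B3LYP-D3(BJ)/def2-SVP in the gas phase on the Z-imine path, 0.0 kcal/mol, is higher than that on the E-imine path, -2.0 kcal/mol. The geometries themselves come from a second method, and its barriers complete the comparison: the barrier in electronic energy above the reactant at its lowest located minimum at B3LYP-D3(BJ)/def2-SVP in the gas phase on the Z-imine path, 36.6 kcal/mol, is higher than that on the E-imine path, 30.1 kcal/mol.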